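Let us put the step on the board: `C/[CH:3]=[CH:6]/COC/[CH:7]=[C:9](\C(F)(F)F)[CH:5]=[CH2:1]>>C[C@@H:3]1[CH2:1][CH:5]=[C:9](C(F)(F)F)[C@@H:7]2COC[C@H:6]21`. The step drawn here, read from left to right, is an intramolecular Diels-Alder reaction.

The forecaster thought of the tether at the outset. We can read the parts off the drawing. C1, C5, C9 and C7 make up the four-carbon diene, with the trifluoromethyl group on C9. C3 and C6 carry the double bond of the dienophile, and C3 bears the methyl group. Two methylene groups and an oxygen link C7 to C6, so closing C7-C6 makes a five-membered ring, and closing C1-C3 as well completes a six-membered ring. C5-C9 rises to a double bond, while C1-C5, C9-C7 and C3-C6 each drop to a single bond.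

The forecaster reasoned that so short a tether would force the two partners to meet at a tilt. It reasoned that the trans ring fusion would demand more twisting of the tether and the diene than the cis one. The forecaster expected this twisting to raise the barrier above that of a relaxed pair of separate partners. The forecaster argued that lost rotational freedom in the tether would add a further cost in free energy. The forecaster thought that C7-C6 would be the harder bond to close, with the tether on both its carbons. It expected C7-C6 to be the longer forming bond at the saddle point and C1-C3 the shorter one. Both distances should show partial bonding, and the transition state should sit in the central region between reactant and product.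

Now we turn to the calculation. It locates a saddle point with a single imaginary frequency of 426i cm-1. Of the stretching of the two forming bonds in the imaginary mode, C1-C3 makes up 56%. Along the path the bonds change in one stage.

We want a height for this climb. What follows is free energy (low modes after Grimme, 1 atm) at PBE0-D3(BJ)/def2-TZVP on geometries from B3LYP-D3(BJ)/def2-SVP in the gas phase wherever nothing else is named, with each barrier counted from the reactant at its lowest located minimum. For the climb we get a barrier in free energy (low modes after Grimme, 1 atm) above the reactant at its lowest located minimum at PBE0-D3(BJ)/def2-TZVP//B3LYP-D3(BJ)/def2-SVP in the gas phase that comes to 20.2 kcal/mol. The blind forecast of 31.0 kcal/mol for the barrier in free energy (low modes after Grimme, 1 atm) above the reactant at its lowest located minimum at PBE0-D3(BJ)/def2-TZVP//B3LYP-D3(BJ)/def2-SVP in the gas phase came out 10.8 kcal/mol too high. Over the whole step the calculation has a reaction energy in free energy (low modes after Grimme, 1 atm) between the separate, relaxed molecules of the two sides at PBE0-D3(BJ)/def2-TZVP//B3LYP-D3(BJ)/def2-SVP in the gas phase that comes to -39.3 kcal/mol.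

Back to the geometry, and to the two new bonds. The product carries a C1-C3 distance of 1.54 Å at the product end of the path and a C7-C6 distance of 1.53 Å. Now we go to the saddle point itself. We start at the methylene end of the diene, where the optimised structure has a C1-C3 distance of 2.39 Å at the transition state. The forecast of 2.22 Å for C1-C3 came out 0.17 Å too short. At the tethered end we read a C7-C6 distance of 2.15 Å. The forecast of 2.38 Å for C7-C6 came out 0.23 Å too long.

Distance is one measure, and bond character is another. By bond order is meant the Wiberg bond order in the IAO basis, by charge the IAO charge, at B3LYP-D3(BJ)/def2-SVP. The forming pair shows C1-C3 with a bond order of 0.31 at the transition state and C7-C6 with a bond order of 0.36. Along the diene we find C5-C9 with a bond order of 1.32, C1-C5 with a bond order of 1.57 and C9-C7 with a bond order of 1.43. Across the dienophile we find C3-C6 with a bond order of 1.50.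

How far has the system travelled at this point? C1-C3 has covered 31% of the way to its product bond order, and C7-C6 has covered 37% of the way to its product bond order. On average the two forming bonds stand at 34% of their change in bond order. The blind forecast that the transition state would be central does not hold: this is an early transition state.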